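How high is the barrier of this step, and what does its transition state look like: `C1CC[S:8]C1.CC(=O)[CH2:4][Br:6]>>CC(=O)[CH2:4][S+:8]1CCCC1.[Br-:6]`?

Let us take it slowly, and begin with what the forecaster could see, and what not. It had the structures, the bonds that change, the level of theory, the medium and the question asked. It had no number of the calculation: no energy, no length, no bond order. You and I will follow the same road, from the drawings to the forecast and only then to the computed values.

The step drawn here, read from left to right, is a bimolecular alkylation of a sulfide by an alkyl halide to a sulfonium salt. Partner A is `C1CC[S:8]C1`, which bears S8, and partner B is `CC(=O)[CH2:4][Br:6]`, which bears C4 and Br6.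

Look at the drawings first. The ring of partner A has five members, four carbons and one sulfur. In partner B a methylene carbon, C4, stands between the carbonyl group and the bromine Br6. On the right of the arrow S8 carries a positive charge and has C4 as a third carbon neighbour, and Br6 stands alone as a bromide ion. So S8-C4 forms and C4-Br6 breaks, and these are the only bonds that change.

The forecaster reasoned that the carbonyl group next to C4 would ease the passage through the transition state. It argued that the sulfur would be a soft and polarisable attacker, and it thought that the ring would leave the sulfur lone pair open. The forecaster assumed that bromide would be a good leaving group. The forecaster inferred a single figure for the barrier from these points. It expected both partial bonds to be long at the transition state, since the sulfur was soft and the leaving group good. It expected S8-C4 and C4-Br6 to share one length at the saddle point. The forecaster judged that the bond orders would be roughly balanced there, and it concluded that the transition state would be central. Keep those guesses in mind, and we will set them beside the computed values one at a time.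

Now we can open the calculation and walk along the path. Along the path the bonds change in one stage. Begin with partner B, which starts out with C4-Br6 measuring 1.99 Å at the reactant end of the path. At the saddle point the three reacting atoms form an angle S8-C4-Br6 of 175° at the transition state. Take the new bond next: the optimised structure has S8-C4 measuring 2.45 Å at the transition state, and the forecast of 2.45 Å for S8-C4 is exactly the calculated value and counts as a hit. The bond to bromine comes next, with C4-Br6 measuring 2.48 Å. The forecast of 2.45 Å for C4-Br6 is 0.03 Å shorter than the calculated value and counts as a hit. In the finished cation the calculation finds S8-C4 measuring 1.84 Å at the product end of the path.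

The next measure needs a definition. By bond order is meant the Wiberg bond order in the IAO basis, by charge the IAO charge, at B3LYP-D3(BJ)/ma-def2-SVP (with p functions on hydrogen). At the saddle point the calculation finds an S8-C4 bond order of 0.39 at the transition state and a C4-Br6 bond order of 0.45. Set against the two ends of the path, S8-C4 stands at 40% of its change in bond order, and C4-Br6 stands at 53% of its change in bond order. The two forming and breaking bonds have made 47% of their change in bond order on average, and the structure has a synchronicity of 0.86 at the transition state. That brings us to the look of the saddle point: the blind forecast that the transition state would be central holds: the saddle point is central.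

Now count the charge on each partner. Partner A has given up 0.40 e of charge at the transition state, and partner B has taken up 0.40 e of charge at the transition state.

What of the frontier orbitals of the two separate molecules? Partner A has the HOMO of partner A at -6.2 eV at B3LYP-D3(BJ)/ma-def2-SVP (with p functions on hydrogen), and partner B has the LUMO of partner B at -1.8 eV at B3LYP-D3(BJ)/ma-def2-SVP (with p functions on hydrogen). The opposite pairing has the HOMO of partner B at -7.5 eV at B3LYP-D3(BJ)/ma-def2-SVP (with p functions on hydrogen) and the LUMO of partner A at 0.3 eV at B3LYP-D3(BJ)/ma-def2-SVP (with p functions on hydrogen). The gap from the HOMO of partner B to the LUMO of partner A at B3LYP-D3(BJ)/ma-def2-SVP (with p functions on hydrogen), 7.8 eV, is larger than the gap from the HOMO of partner A to the LUMO of partner B at B3LYP-D3(BJ)/ma-def2-SVP (with p functions on hydrogen), 4.4 eV.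

Energies remain, and one convention covers them. What follows is electronic energy at ωB97M-V/def2-TZVP on geometries from B3LYP-D3(BJ)/ma-def2-SVP (with p functions on hydrogen) in a conductor-like polarizable continuum model of acetonitrile wherever nothing else is named, with each barrier counted from the separated molecules; the geometries were optimised in that medium too. As for the surrounding continuum, going from the gas phase to a conductor-like polarizable continuum model of acetonitrile at B3LYP-D3(BJ)/ma-def2-SVP (with p functions on hydrogen), both on the geometries optimised in a conductor-like polarizable continuum model of acetonitrile, in electronic energy, lowers the barrier, counted from the separated molecules, by 6.5 kcal/mol. For the step as a whole the calculation arrives at a reaction energy in electronic energy between the separate, relaxed molecules of the two sides at ωB97M-V/def2-TZVP//B3LYP-D3(BJ)/ma-def2-SVP (with p functions on hydrogen) in a conductor-like polarizable continuum model of acetonitrile that comes to -8.7 kcal/mol.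

Last comes the height you asked about. With the saddle point and the minima on both sides kept as optimised at B3LYP-D3(BJ)/ma-def2-SVP (with p functions on hydrogen), the barrier in electronic energy above the separated molecules in a conductor-like polarizable continuum model of acetonitrile comes to 5.0 kcal/mol at B3LYP-D3(BJ)/ma-def2-SVP (with p functions on hydrogen), 5.4 kcal/mol at B3LYP-D3(BJ)/def2-TZVP, 12.1 kcal/mol at M06-2X/def2-TZVP, 13.8 kcal/mol at ωB97X-D/def2-TZVP and 12.9 kcal/mol at ωB97M-V/def2-TZVP. The blind forecast of 14.0 kcal/mol for the barrier in electronic energy above the separated molecules at ωB97M-V/def2-TZVP//B3LYP-D3(BJ)/ma-def2-SVP (with p functions on hydrogen) in a conductor-like polarizable continuum model of acetonitrile lies 1.1 kcal/mol over the calculated value and counts as a hit.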